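Study notes on this step: `CC(=O)[C:7]#[N+:4][S-:8].C/[N:5]=[CH:2]/CCC#N>>CC(=O)[C:7]1=[N:4][S:8][C@H:2](CCC#N)[N:5]1C`. The step drawn here, read from left to right, is a 1,3-dipolar cycloaddition of a nitrile sulfide to an imine.

On the left, the nitrile sulfide carries an acetyl group on C7, with the carbonyl carbon bonded directly to C7. C7 is triply bonded to N4, and N4 is bonded to S8; N4 has the formal plus charge and S8 the formal minus. The imine has a methyl group on N5. C2, the other atom of its double bond, bears one hydrogen and a chain of two methylene units ending in a cyano group. On the right stands one neutral molecule, with a five-membered ring made of C7, N4, S8, C2 and N5. The new bonds are C7-N5 and S8-C2, each joining an atom of the nitrile sulfide to an atom of the imine. N5-C2 drops to a single bond. C7-N4, triple on the left, is drawn double in the ring. The formal charges on N4 and S8 are gone. N5 now has three carbon neighbours: C2, C7 and the methyl carbon. C2 now carries S8, N5, its hydrogen and the chain, and the product is drawn with one definite configuration at this carbon.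

The two levels differ in how the energy is computed, not in the structures: the geometries are those of B3LYP-D3(BJ)/def2-SVP; the energies are electronic, in the gas phase; reaction energies are differences between the separate, relaxed molecules of the two sides. This step's reaction energy reads -46.3 kcal/mol at B3LYP-D3(BJ)/def2-SVP and -40.9 kcal/mol at B3LYP-D3(BJ)/def2-TZVP; that is a shift of +5.4 kcal/mol. Within the class, over 69 counted steps, the same change of level shifts the reaction energy by +5.1 kcal/mol in the median, by +3.6 kcal/mol to +6.6 kcal/mol in eight of ten; among those counted, this step lies inside that span. On a further step of the class, add 5.1 kcal/mol to its reaction energy at B3LYP-D3(BJ)/def2-SVP to estimate the one at B3LYP-D3(BJ)/def2-TZVP, usually to within 1.5 kcal/mol (how far that span reaches from its median); the margin tells how well the one level can stand in for the other in this class, not how accurate either is. Worked on this step, -46.3 kcal/mol plus 5.1 kcal/mol makes -41.2 kcal/mol; the calculation at B3LYP-D3(BJ)/def2-TZVP has -40.9 kcal/mol; the two values lie 0.3 kcal/mol apart, inside the margin.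

How often such an estimate holds was counted on some computed cases of the class; for further cases it may hold less often.

B3LYP-D3(BJ)/def2-TZVP puts this step's reaction energy too high: on the same geometries ωB97M-V/def2-TZVP gives -51.7 kcal/mol.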